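`Cl[C:2]1=[CH:6][CH:1]=[CH:8]C1.c1coc([CH:5]=[O:9])n1`

C2-C5 and C8-O9 are the two bonds to be made in `Cl[C:2]1=[CH:6][CH:1]=[CH:8]C1.c1coc([CH:5]=[O:9])n1>>Cl[C@@:2]12C[C@@H:8]([CH:1]=[CH:6]1)[O:9][C@H:5]2c1ncco1`, the chloro member of this pair. Nothing is drawn as broken outright: C5-O9 drops to a single bond, C2-C6 and C1-C8 each drop to a single bond, and C6-C1 rises to a double bond. The partner `O=Cc1ncco1` is common to both members. The ethyl member brings `CCC1=CC=CC1` where the chloro member brings `ClC1=CC=CC1`.

The one change is the group on C2, chloro in one member and ethyl in the other. C2 is itself a reacting atom: it gains a bond, C2-C5, while C8, the carbon of the other new bond, carries hydrogen in both members. How high is the barrier with each group? At the transition state, does C2-C5, the bond at the changed atom, stand differently from one member to the other? Does C8-O9, at the unchanged end? And where does the step end in each case?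

Here the level is ωB97M-V/def2-TZVP//B3LYP-D3(BJ)/def2-SVP in the gas phase, energies are told in electronic energy and a barrier is measured from the separated molecules, save where something else is named. From the ethyl member to the chloro member the barrier in electronic energy above the separated molecules at ωB97M-V/def2-TZVP//B3LYP-D3(BJ)/def2-SVP in the gas phase goes up by 2.0 kcal/mol, from 15.4 kcal/mol to 17.4 kcal/mol.

Now the transition states, bond by bond. Bond orders are Wiberg bond orders in the IAO basis, at B3LYP-D3(BJ)/def2-SVP. In each member the reacting atoms form a ring of six atoms, endo. The bond to look at is C2-C5, on the atom that carries the changed group, then C8-O9, each by its length and by the share of its bond-order change already made. The two members are about the same in the C2-C5 distance, the C8-O9 distance, the share of its change in bond order that C2-C5 has made and the share of its change in bond order that C8-O9 has made, all at the transition state.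

Within the chloro member, how do the two new bonds stand against each other? At the transition state of the chloro member, C2-C5 and C8-O9 are about equally far along. And the position of the saddle point along the path? The transition state is central in both members.

Where the step ends comes next: the reaction energy in electronic energy between the separate, relaxed molecules of the two sides at ωB97M-V/def2-TZVP//B3LYP-D3(BJ)/def2-SVP in the gas phase for the ethyl member, -13.4 kcal/mol, and that for the chloro member, -12.4 kcal/mol, are about the same. A last look at the barriers sets the two members side by side once more: the barrier in electronic energy above the separated molecules at B3LYP-D3(BJ)/def2-SVP in the gas phase for the ethyl member, 12.7 kcal/mol, is lower than that for the chloro member, 14.6 kcal/mol.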